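The groups come straight off the drawing: `Fc1c(F)c(F)c(/[CH:1]=[CH:7]\[CH2:6][SiH3:3])c(F)c1F>>Fc1c(F)c(F)c([C@@H:1]([CH:7]=[CH2:6])[SiH3:3])c(F)c1F`. As drawn, from left to right, this step is a 1,3-silyl shift of an allylsilane.

On the left, C1 carries one hydrogen and a pentafluorophenyl ring, joined through one ring carbon. Each of the other five ring carbons bears a fluorine, so the ring has no hydrogen, and two of those fluorines stand ortho to the carbon attached to C1. C7, the partner of C1 in the double bond, carries one hydrogen and C6. C6 is a methylene carbon with two hydrogens, and it bears the silyl group, whose silicon is Si3 and has three hydrogens of its own. The double bond C7-C1 is drawn cis, with the ring and C6 on the same side of it. The reactant has no stereocentre. Along the three-carbon chain C6, C7, C1, silicon sits on the saturated end and the fluorinated ring sits on the alkene end.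

Four atoms take part: Si3, C6, C7 and C1. Si3-C6 breaks and Si3-C1 forms, one bond lost and one bond new. C7-C1 drops to a single bond. C6-C7 rises to a double bond. Si3 has one carbon neighbour on each side of the arrow: C6 on the left, C1 on the right. No hydrogen changes its atom, and no bond of the fluorinated ring stands among the changes.

The product has a terminal vinyl group, with C6 as its methylene end and C7 as its inner carbon. C1 now bears four different groups: hydrogen, the pentafluorophenyl ring, the silyl group and that vinyl group. It is a stereocentre, drawn as one configuration.

The geometries come from B3LYP-D3(BJ)/def2-SVP; the barriers, electronic energies in the gas phase, count from the reactant at its lowest located minimum. This step's barrier reads 48.7 kcal/mol at B3LYP-D3(BJ)/def2-SVP and 47.1 kcal/mol at B3LYP-D3(BJ)/def2-TZVP, a move by -1.6 kcal/mol. Its class, 135 steps computed alike, has a median of -1.3 kcal/mol for that change, with eight of ten from -1.6 kcal/mol to -0.9 kcal/mol: this step lies at the lower edge of that span. For a next step of this class computed alike: add the class's median to the barrier at B3LYP-D3(BJ)/def2-SVP and allow for 0.4 kcal/mol: in eight of ten or more of these steps the sum lay that near the barrier at B3LYP-D3(BJ)/def2-TZVP. This step's own sum, 47.4 kcal/mol, misses its barrier at B3LYP-D3(BJ)/def2-TZVP by 0.3 kcal/mol: within the allowance; with nothing added the two barriers lie 1.6 kcal/mol apart; this step is itself among the 135 steps counted.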